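Student: In what sequence do the bonds change when the triazene and the amine exchange two hydrogens and ethane is split off, and how high is the climb?

Let us start with what is drawn. One partner is `[H]/N=[N:5]/[NH:2]C`, a chain of three nitrogens. N2 carries a methyl group and the hydrogen H2, and its neighbour N5 is doubly bonded to the terminal nitrogen. The other partner is `C[CH2:3][CH:7](C)[NH2:1]`. Its carbon C7 bears a methyl group, the amino nitrogen N1 with the hydrogen H1, and the methylene carbon C3, which in turn carries a methyl group. The products are `[H]/[N:1]=[CH:7]/C`, `C[CH3:3]` and `[H]/N=[NH+:5]/[N-:2]C`. Reading across, N1-H1 breaks and H1-N5 forms, so one hydrogen passes from the amine to the nitrogen chain. N2-H2 breaks and C3-H2 forms, so the other hydrogen goes the opposite way and caps the ethyl group. C7-C3 breaks, and C7-N1 rises to a double bond. In the third product N5 is drawn with a positive formal charge and N2 with a negative one.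

What would one expect from these structures alone? A forecaster reasoned that the hardest part should be the cleavage of what it mistook for a plain bond between two alkyl carbons, with nothing on either carbon to help; in fact C7 bears the amino nitrogen N1, whose lone pair can assist the cleavage. It also reasoned that the charge-separated product of the nitrogen chain should be costly, so the barrier was expected to be very high. The forecaster argued that C7-C3 would have to stretch before C3 could pull H2 off N2, so the carbon-carbon cleavage should come first and the N2-H2 transfer should trail it. The forecaster thought that a large displacement of heavy atoms would place the transition state late. From the gap between carbon-carbon stretching and hydrogen delivery it expected a path in two stages through one transition state.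

Now we walk along the computed path. Two conventions come beforehand: energies are given in electronic energy at B3LYP-D3(BJ)/def2-SVP in the gas phase, unless something else is named, and a barrier is counted from the complex of the two partners; and by bond order is meant the Wiberg bond order in the IAO basis, by charge the IAO charge.

Look at the carbon-carbon distance and at the two hydrogens on their nitrogens: at 24% of the stretch of the path in which the bonds change the electronic energy at B3LYP-D3(BJ)/def2-SVP in the gas phase is 43.0 kcal/mol above the complex of the two partners, with H1-N5 at 1.85 Å (bond order 0.09), C3-H2 at 1.98 Å (0.04), N1-H1 at 1.03 Å (0.83), C7-C3 at 2.00 Å (0.75), N2-H2 at 1.02 Å (0.83).

Where does the top lie? The transition state lies at 64% of the stretch of the path in which the bonds change. The climb to it is a barrier in electronic energy above the complex of the two partners at B3LYP-D3(BJ)/def2-SVP in the gas phase that comes to 68.2 kcal/mol. Beside it stands a barrier in electronic energy above the complex of the two partners at ωB97M-V/def2-TZVP//B3LYP-D3(BJ)/def2-SVP in the gas phase that comes to 77.2 kcal/mol. On the height, the blind forecast of 55.0 kcal/mol for the barrier in electronic energy above the complex of the two partners at B3LYP-D3(BJ)/def2-SVP in the gas phase was 13.2 kcal/mol too low.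

As to the place of the top among the bond changes, the blind forecast that the transition state would be late does not hold: judged by how far the bond changes have come, the transition state is central.

Which of the two hydrogens moves while the other waits? Along the path H1-N5 lags behind N2-H2. The carbon-carbon bond can be set against the same hydrogen: along the path N1-H1 lags behind C7-C3. The two bonds of H1 belong to one event, and along the path N1-H1 and H1-N5 change together. For H2 likewise, along the path N2-H2 and C3-H2 change together.

Now the question of the carbon-carbon bond against H2. The blind forecast that C7-C3 would change before N2-H2 along the path has the numbers leaning in its favour: early on the path they put C7-C3 ahead, though not by enough on every measure for a firm call.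

The forecast that the path would run in two stages does not hold: along the path the bonds change in one stage.

Finally look at where H1 and H2 have ended up and at how far C3 stands from C7: at 100% of the stretch of the path in which the bonds change the electronic energy at B3LYP-D3(BJ)/def2-SVP in the gas phase is 38.9 kcal/mol above the complex of the two partners, with H1-N5 at 1.08 Å (bond order 0.70), C3-H2 at 1.09 Å (0.88), N1-H1 at 1.65 Å (0.18), C7-C3 at 2.64 Å (0.02), N2-H2 at 1.90 Å (0.06).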